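In `CC(=O)[N-:1]/[N+:5](C)=[N:4]/C1CC1.C[CH:7]=[CH2:8]>>CC(=O)[N:1]1[N:5](C)[N:4](C2CC2)[C@@H:7](C)[CH2:8]1`, the bonds to be made are N4-C7 and N1-C8.

As drawn, from left to right, this step is a 1,3-dipolar cycloaddition of an azimine to an alkene.

What are the two molecules on the left? The azimine is an open chain of three nitrogens, N1, N5 and N4. N1 carries an acetyl group and a formal negative charge. N5, the middle atom, carries a methyl group and a formal positive charge. N4 carries a cyclopropyl group and is drawn with a double bond to N5. The alkene is propene, with its methyl group on C7 and with C8 as its methylene end.

Which bonds are lost? Nothing is cut outright as drawn: N4-N5 drops to a single bond, and C7-C8 drops to a single bond.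

What stands on the right? One molecule stands there, a five-membered ring of N1, N5, N4, C7 and C8, with three nitrogens in a row and two carbons. The methyl-bearing C7 is bonded to the cyclopropyl-bearing N4, and the methylene C8 to the acetyl-bearing N1. The product carries no formal charge. C7, which also holds one hydrogen, is a stereocentre, drawn with one configuration.

Electronic energies in the gas phase are used throughout; by reaction energy is meant the difference between the separate, relaxed molecules of the two sides; both levels are run on one set of geometries, from B3LYP-D3(BJ)/def2-SVP.

From M06-2X/def2-TZVP to ωB97M-V/def2-TZVP this step's reaction energy goes from -48.4 kcal/mol to -50.7 kcal/mol: a shift of -2.3 kcal/mol.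

In this class, with 232 steps counted, the median shift is -2.1 kcal/mol and eight of ten fall between -2.6 kcal/mol and -1.2 kcal/mol; this step is among those counted and lies inside that span.

With a further step of this class in hand, its reaction energy at M06-2X/def2-TZVP less 2.1 kcal/mol stands for the one at ωB97M-V/def2-TZVP; 0.9 kcal/mol is the margin, as far as that span reaches from the median; that margin is on the change of level alone.

For this step the rule yields -48.4 kcal/mol less 2.1 kcal/mol, that is -50.5 kcal/mol, where ωB97M-V/def2-TZVP gives -50.7 kcal/mol, a gap of 0.2 kcal/mol, inside the margin.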